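Let us stand at the reactant end of the path, where every bond is still as drawn, and look at `[H]/[O+:7]=[C-:5]/[C:3](C)(O)/[C:9](N)=C/C`. What do you see? C5 is a carbon with a formal negative charge, and it is tied to O7, which carries a hydrogen and a formal positive charge. C5 is also bonded to C3, a carbon that holds a methyl group, a hydroxyl group and C9. C9 in turn bears an amino group and belongs to a propenyl unit.

Now look at the product, `C/C=[C:9](N)/[C:5]([OH:7])=[C:3](\C)O`. Where has C9 gone? It sits on C5, and its link to C3 is gone. So the whole aminopropenyl group has moved from one carbon to its neighbour. In bonds: C5-C9 forms and C3-C9 breaks. In the drawings C5-O7 drops to a single bond, and C5-C3 rises to a double bond. The three reacting atoms C3, C5 and C9 form a ring of three atoms at the transition state.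

That leaves you with questions which the drawings cannot answer. Does the migrating carbon let go of C3 and then attach to C5, or does one change go with the other? Where on the path does the transition state lie? How high is the barrier?

Two conventions, and then we walk. For bonding, the bond orders are of Wiberg's kind, in the IAO basis. For energies, unless something else is named, an energy here is an electronic energy at B3LYP-D3(BJ)/def2-SVP in the gas phase, and a barrier is counted from the minimum at the reactant end of the path.

Stop on the way up and look at C9 between its two partners: how long is each of its two contacts, and how strong? The calculation finds that 26% into the stretch of the path in which the bonds change, the electronic energy at B3LYP-D3(BJ)/def2-SVP in the gas phase stands at 14.7 kcal/mol above the minimum at the reactant end of the path; C5-C9 is 1.93 Å long (bond order 0.37), C3-C9 is 1.75 Å long (0.64).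

Where is the top from here? According to the calculation, the transition state lies at 33% of the stretch of the path in which the bonds change. How high is it? The calculation gives a 15.9 kcal/mol barrier in electronic energy above the minimum at the reactant end of the path at B3LYP-D3(BJ)/def2-SVP in the gas phase. On the same geometries a second method gives a 17.8 kcal/mol barrier in electronic energy above the minimum at the reactant end of the path at ωB97M-V/def2-TZVP//B3LYP-D3(BJ)/def2-SVP in the gas phase.

Now the question of sequence. You have a group that changes its carbon partner, and you want to know how the two events are timed. The calculation finds that along the path C5-C9 and C3-C9 change together. You can pin this down with the midpoint of each change: C5-C9 is half changed at 37% of the stretch of the path in which the bonds change, and C3-C9 is half changed at 38% of that stretch. And at the top itself, at the transition state, C5-C9 and C3-C9 are about equally far along.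

What remains is the far side of the hill. Keep your eye on the same two distances from C9, and on the energy against the starting minimum. Go almost to the end of the stretch and ask what is left of the old contact and what the new one has become. There the calculation finds that 98% into the stretch of the path in which the bonds change, the electronic energy at B3LYP-D3(BJ)/def2-SVP in the gas phase stands at -17.5 kcal/mol above the minimum at the reactant end of the path; C5-C9 is 1.50 Å long (bond order 1.00), C3-C9 is 2.28 Å long (0.04).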